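`O[CH:1]=[CH2:8].C[CH:2]([OH:4])[NH2:3]`

Two bonds have to be made: C8-H3 and C1-O4. Two have to be broken: H3-N3 and O4-C2. I take the partners as drawn. `[CH2:8]=[CH:1]O` has a hydroxyl group on C1 and a double bond between C1 and C8. `C[CH:2]([NH2:3])[OH:4]` has O4 and N3 on the same carbon, C2. So H3 goes from N3 to C8, and O4 goes from C2 to C1. C2-N3 rises to a double bond. C1-C8 drops to a single bond. That gives `[H]/N=C\C` and `[CH3:8][CH:1](O)[OH:4]`, with two hydroxyl groups on C1.

At the saddle point the reacting atoms form a ring of six atoms: C8, H3, N3, C2, O4 and C1. The saddle point and the minima on both sides were optimised at B3LYP-D3(BJ)/def2-SVP in gas phase. Every other level I use is a single point on those structures.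

Now I settle what is open. How high is the barrier at the level of the geometry? What does the reaction energy come to? How far do these numbers differ from level to level?

What follows is electronic energy at B3LYP-D3(BJ)/def2-SVP in the gas phase wherever nothing else is named, with each barrier counted from the separated molecules. I start with the level of the geometry. The calculation gives a barrier in electronic energy above the separated molecules at B3LYP-D3(BJ)/def2-SVP in the gas phase that comes to 47.0 kcal/mol. For the reaction itself I note a reaction energy in electronic energy between the separate, relaxed molecules of the two sides at B3LYP-D3(BJ)/def2-SVP in the gas phase that comes to -6.1 kcal/mol.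

Next I remove the dispersion term. Now I have a barrier in electronic energy above the separated molecules at B3LYP/def2-SVP//B3LYP-D3(BJ)/def2-SVP in the gas phase that comes to 51.9 kcal/mol. Beside it stands a reaction energy in electronic energy between the separate, relaxed molecules of the two sides at B3LYP/def2-SVP//B3LYP-D3(BJ)/def2-SVP in the gas phase that comes to -6.4 kcal/mol. At B3LYP-D3(BJ)/def2-SVP, in electronic energy, the D3(BJ) dispersion term lowers the barrier, counted from the separated molecules, by 4.9 kcal/mol.

I move on to another functional and another basis set at once. Here comes a barrier in electronic energy above the separated molecules at M06-2X/def2-TZVP//B3LYP-D3(BJ)/def2-SVP in the gas phase that comes to 58.6 kcal/mol. With it goes a reaction energy in electronic energy between the separate, relaxed molecules of the two sides at M06-2X/def2-TZVP//B3LYP-D3(BJ)/def2-SVP in the gas phase that comes to -6.1 kcal/mol. I set this against the level of the geometry: in electronic energy in the gas phase, the change from B3LYP-D3(BJ)/def2-SVP to M06-2X/def2-TZVP//B3LYP-D3(BJ)/def2-SVP raises the barrier, counted from the separated molecules, by 11.6 kcal/mol.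

One level remains, and I treat it the same way. I write down a barrier in electronic energy above the separated molecules at ωB97M-V/def2-TZVP//B3LYP-D3(BJ)/def2-SVP in the gas phase that comes to 56.3 kcal/mol. Its partner is a reaction energy in electronic energy between the separate, relaxed molecules of the two sides at ωB97M-V/def2-TZVP//B3LYP-D3(BJ)/def2-SVP in the gas phase that comes to -6.6 kcal/mol. Again I set it against the level of the geometry: in electronic energy in the gas phase, the change from B3LYP-D3(BJ)/def2-SVP to ωB97M-V/def2-TZVP//B3LYP-D3(BJ)/def2-SVP raises the barrier, counted from the separated molecules, by 9.3 kcal/mol.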